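In the ethyl member the azide `CC[N:4]=[N+:8]=[N-:5]` carries an ethyl group on N4. In the 4-chlorophenyl member the azide `Clc1ccc([N:4]=[N+:8]=[N-:5])cc1` carries a 4-chlorophenyl ring on that same atom. Both meet the alkene `N#C[C:9](C#N)=[CH2:2]`, which has two cyano groups on C9 and a bare methylene end at C2. Drawn for the ethyl member, the reaction is `CC[N:4]=[N+:8]=[N-:5].N#C[C:9](C#N)=[CH2:2]>>CC[N:4]1[N:8]=[N:5][C:9](C#N)(C#N)[CH2:2]1`. Two bonds form, N4-C2 and N5-C9. The product is a ring of five atoms. The group that varies sits on N4, an atom that gains a bond, and everything else in the two reactions is the same.

What might that one group do? The forecaster reasoned that an ethyl group would raise the electron density of the azide, and that N5 would then be the better nucleophile toward C9, probably mistaking the polarity, since the azide's nucleophilic end is the substituted N4 and the alkene's electrophilic carbon is C2. It reasoned that ethyl would sacrifice no conjugation as N4 bends in the transition state. A 4-chlorophenyl group should lose part of its conjugation with the azide as N4 rehybridizes, and it should also drain density from N5. The forecaster thought that the ring might offset part of this by stabilising positive character at N4. The forecaster concluded that the aryl group would cost more than it gives, and that the ethyl azide should have the lower barrier. It guessed at the size of the gap as well.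

Here the level is ωB97M-V/def2-TZVP//B3LYP-D3(BJ)/def2-SVP in the gas phase, energies are told in electronic energy and a barrier is measured from the separated molecules, save where something else is named. The direction of the effect comes first. The blind forecast that the ethyl member would have the lower barrier holds: the barrier in electronic energy above the separated molecules at ωB97M-V/def2-TZVP//B3LYP-D3(BJ)/def2-SVP in the gas phase for the 4-chlorophenyl member, 15.7 kcal/mol, is higher than that for the ethyl member, 12.1 kcal/mol. From one member to the other, the barrier in electronic energy above the separated molecules at ωB97M-V/def2-TZVP//B3LYP-D3(BJ)/def2-SVP in the gas phase of the 4-chlorophenyl member lies 3.6 kcal/mol above that of the ethyl member. On the gap itself, the blind forecast of 1.5 kcal/mol for the gap by which the ethyl member would lie below the other, both barriers taken in electronic energy above the separated molecules at ωB97M-V/def2-TZVP//B3LYP-D3(BJ)/def2-SVP in the gas phase, came out 2.1 kcal/mol too small.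

How far have the forming bonds come at each transition state? The bond orders are of Wiberg's kind, in the IAO basis, at B3LYP-D3(BJ)/def2-SVP. The bond to ask about next is N4-C2, at the atom that carries the group, and then N5-C9. The two members are about the same in the mean share of their change in bond order that the two forming bonds have made, the share of its change in bond order that N4-C2 has made and the share of its change in bond order that N5-C9 has made, all at the transition state. Within the ethyl member, N4-C2 is further along than N5-C9 at the transition state of the ethyl member.

How evenly do the two forming bonds change? The synchronicity at the transition state of the 4-chlorophenyl member, 0.71, is larger than that at the transition state of the ethyl member, 0.64.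

Where on the path does the saddle point sit? The transition state is early in both members.

Where does the step end? Both members close the ring, and the reaction energy in electronic energy between the separate, relaxed molecules of the two sides at ωB97M-V/def2-TZVP//B3LYP-D3(BJ)/def2-SVP in the gas phase for the 4-chlorophenyl member, -20.2 kcal/mol, is higher than that for the ethyl member, -22.7 kcal/mol.

Last comes the geometry's own level, where the barrier in electronic energy above the separated molecules at B3LYP-D3(BJ)/def2-SVP in the gas phase for the ethyl member, 7.4 kcal/mol, is lower than that for the 4-chlorophenyl member, 10.9 kcal/mol.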